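Shown `C[N-:9][N+:5]#[C:2]c1ccc(F)cc1.C[C:1]#[C:8]CO>>C[n:9]1[n:5][c:2](-c2ccc(F)cc2)[c:1](C)[c:8]1CO`, the forecaster pictured a linear dipole with two reacting ends, C2 and N9, reaching across a triple bond. The step drawn here, read from left to right, is a 1,3-dipolar cycloaddition of a nitrile imine to an alkyne. Partner A is `C[N-:9][N+:5]#[C:2]c1ccc(F)cc1`, which bears C2, N5 and N9, and partner B is `C[C:1]#[C:8]CO`, which bears C1 and C8.

What can be read from the drawing alone? N9 carries a methyl group and the formal negative charge. N5 carries the formal positive charge, has no substituent and stands between N9 and C2. C2 carries the fluorophenyl ring, with the fluorine para to the point of attachment. In partner B, C1 bears a methyl group and C8 bears a hydroxymethyl group. The new bonds are C2-C1 and N9-C8. C2-N5 and C1-C8 are drawn as triple bonds on the left and as ring bonds on the right. The product holds a five-membered ring with two adjacent nitrogen atoms.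

How long should the two forming bonds be at the transition state? The forecaster reasoned that the fluorophenyl ring on C2 would extend conjugation. It thought this would make that terminus the softer and more strongly bonding end. It judged the alkyne almost symmetric in electronic terms. It expected C2-C1 to be clearly shorter than N9-C8 at the transition state.

How high should the barrier be? The forecaster reasoned that the gap between the frontier orbitals of the dipole and those of a simple alkyne would be small. It expected the bending of the two linear partners to cost a small amount of energy. The barrier should then be low. The forecaster argued that an internal, disubstituted alkyne would add to it compared with a terminal one.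

Where on the path should the saddle point fall? The forecaster reasoned that long forming bonds and small changes in the two fragments would place the transition state early. It expected the strong release of energy on the way to the product to pull the saddle point toward the reactant side.

What does the optimised structure look like? This saddle point has a single imaginary frequency of 347i cm-1. For the carbon-carbon contact, the geometry has C2-C1 at 2.31 Å at the transition state. The forecast of 2.20 Å for C2-C1 was 0.11 Å too short, which counts as a hit. For the nitrogen-carbon contact, the geometry has N9-C8 at 2.44 Å. The forecast of 2.45 Å for N9-C8 was 0.01 Å too long, which counts as a hit. The finished ring has C2-C1 at 1.43 Å at the product end of the path and N9-C8 at 1.37 Å. Of the stretching of the two forming bonds in the imaginary mode, C2-C1 makes up 64%, and of the stretching of the two forming bonds in the imaginary mode, N9-C8 makes up 36%. Along the path the bonds change in one stage.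

What happens to the charge on the four atoms that close the ring? Bond orders are Wiberg bond orders in the IAO basis and charges are IAO charges, at B3LYP-D3(BJ)/def2-SVP. The carbon terminus of partner A has C2 with a charge of -0.03 e at the reactant end of the path beside C2 with a charge of 0.02 e at the transition state. Its nitrogen terminus has N9 with a charge of -0.27 e at the reactant end of the path beside N9 with a charge of -0.22 e at the transition state. In partner B, the carbon with the methyl group has C1 with a charge of -0.05 e at the reactant end of the path beside C1 with a charge of -0.07 e at the transition state. The carbon with the hydroxymethyl group has C8 with a charge of -0.09 e at the reactant end of the path beside C8 with a charge of -0.07 e at the transition state.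

How far have the bonds come at the saddle point? The two new links have a C2-C1 bond order of 0.24 and an N9-C8 bond order of 0.19. The two bonds drawn triple on the left have a C2-N5 bond order of 2.02 and a C1-C8 bond order of 2.54. C2-C1 stands at 18% of its change in bond order, and N9-C8 stands at 15% of its change in bond order. On average the two forming bonds stand at 17% of their change in bond order, and the step has a synchronicity of 0.91 at the transition state. At the transition state, C2-C1 and N9-C8 are about equally far along. The blind forecast that the transition state would be early holds: the saddle point is early.

What does this geometry cost, and what does the whole step release? Unless something else is named, an energy here is an electronic energy at ωB97X-D/def2-TZVP on geometries from B3LYP-D3(BJ)/def2-SVP in the gas phase and a barrier is counted from the separated molecules. The electronic distortion energy of partner A at B3LYP-D3(BJ)/def2-SVP in the gas phase, 11.4 kcal/mol, is larger than that of partner B, 9.2 kcal/mol. Between the two partners stands an electronic interaction energy of -20.8 kcal/mol between the two distorted partners at the transition state at B3LYP-D3(BJ)/def2-SVP in the gas phase. The complete step has a reaction energy that comes to -111.0 kcal/mol in electronic energy between the separate, relaxed molecules of the two sides at ωB97X-D/def2-TZVP//B3LYP-D3(BJ)/def2-SVP in the gas phase.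

That leaves the height of the climb. The barrier in electronic energy above the separated molecules in the gas phase, always with the saddle point and the minima on both sides as optimised at B3LYP-D3(BJ)/def2-SVP, comes to 5.2 kcal/mol at ωB97M-V/def2-TZVP, 5.1 kcal/mol at ωB97X-D/6-311+G(d,p), 3.0 kcal/mol at ωB97X-D/def2-SVP and 7.2 kcal/mol at ωB97X-D/def2-TZVP. The blind forecast of 13.0 kcal/mol for the barrier in electronic energy above the separated molecules at ωB97X-D/def2-TZVP//B3LYP-D3(BJ)/def2-SVP in the gas phase was 5.8 kcal/mol too high.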